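In `CC[C:7]#[N+:1][N-:9]C.C[C@H](CC#N)[CH:8]=[O:2]>>CC[C:7]1=[N:1][N:9](C)[C@H:8]([C@H](C)CC#N)[O:2]1`, C7 carries an ethyl group and N9 a methyl group, with N1 between them and bearing no substituent. C8 is an aldehyde carbon: besides its hydrogen it bears a stereogenic carbon, which holds a methyl group and a methylene group leading to the cyano group. The step drawn here, read from left to right, is a 1,3-dipolar cycloaddition of a nitrile imine to a carbonyl group. Here partner A is `CC[C:7]#[N+:1][N-:9]C`, which bears N1, C7 and N9, and partner B is `C[C@@H]([CH:8]=[O:2])CC#N`, which bears O2 and C8.

The drawing pairs C7 with O2 and N9 with C8. Two bonds form, C7-O2 and N9-C8. The product is a five-membered ring. O2-C8 drops to a single bond, and C7-N1 is drawn triple on the left and double on the right. Several questions stand open. How long are the two new bonds at the saddle point, how far has each come, and where does that point lie between the two ends of the path? Does charge pass between the partners? What does each partner pay in distortion, and how high is the barrier?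

The optimised saddle point has 2.18 Å for C7-O2 and 2.11 Å for N9-C8 at the transition state. It carries a single imaginary frequency of 283i cm-1. The finished ring has C7-O2 measuring 1.37 Å at the product end of the path and N9-C8 measuring 1.47 Å. In what follows, charges are IAO charges and bond orders are Wiberg bond orders in the IAO basis. Turning from lengths to bond orders, the bond order of N9-C8 at the transition state, 0.35, is larger than that of C7-O2, 0.20. C7-O2 has covered 18% of the way to its product bond order at the transition state, and N9-C8 has covered 33% of the way to its product bond order. The two forming bonds have made 26% of their change in bond order on average, and the calculation reports a synchronicity of 0.71 at the transition state. The bonds already present in the two partners stand at a bond order of 2.22 for C7-N1 at the transition state, a bond order of 1.60 for O2-C8 and a bond order of 1.28 for N1-N9. On the question of place, the saddle point is early, and along the path the bonds change in one stage.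

Now the charges. On partner A the calculation has 0.03 e on C7 at the reactant end of the path and 0.19 e on C7 at the transition state. Partner B shows -0.40 e on O2 at the reactant end of the path and -0.47 e on O2 at the transition state.

Now the height. Unless something else is named, barriers are counted from the separated molecules and given in electronic energy with zero-point energy, in the gas phase, at B3LYP-D3(BJ)/def2-SVP. Counted that way, the calculation arrives at a barrier that comes to -4.4 kcal/mol above the separated molecules, in electronic energy with zero-point energy at B3LYP-D3(BJ)/def2-SVP in the gas phase. The same saddle point also has a barrier that comes to 5.6 kcal/mol above the complex of the two partners, in electronic energy with zero-point energy at B3LYP-D3(BJ)/def2-SVP in the gas phase. The depth of the complex is no sharp number here: in a double-zeta basis close partners borrow each other's basis functions, and that lowers both the complex and the transition state by a few kcal/mol against the separated molecules. The minus sign means that the saddle point lies below the separated molecules, which first bind to a complex 10.0 kcal/mol below them.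

How much does it cost to bend the partners out of their relaxed shapes? The electronic distortion energy of partner B at B3LYP-D3(BJ)/def2-SVP in the gas phase, 11.3 kcal/mol, is smaller than that of partner A, 15.6 kcal/mol. Set against that cost stands an electronic interaction energy of -32.9 kcal/mol between the two distorted partners at the transition state at B3LYP-D3(BJ)/def2-SVP in the gas phase. Where does the step end? The calculation closes it with a reaction energy of -52.9 kcal/mol between the separate, relaxed molecules of the two sides, in electronic energy with zero-point energy at B3LYP-D3(BJ)/def2-SVP in the gas phase.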